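`CC(=O)c1ccc(/[C:8](=[CH:7]/[CH:6]=[CH2:3])[CH:9]=[CH2:1])cc1>>CC(=O)c1ccc([C:8]2=[CH:9][CH2:1][CH2:3][CH:6]=[CH:7]2)cc1`

`Br/[C:8](=[CH:7]/[CH:6]=[CH2:3])[CH:9]=[CH2:1]>>Br[C:8]1=[CH:9][CH2:1][CH2:3][CH:6]=[CH:7]1`

The two reactions shown share their class: either one, taken from left to right as drawn, is a 6 pi electrocyclic ring closure.

In the 4-acetylphenyl member and the bromo member alike, the same six carbons carry the change, and they run along the chain as C1, C9, C8, C7, C6 and C3. On the left-hand side of each reaction stands an open chain with three double bonds, and C1 and C3 are its two methylene ends. On the right-hand side stands a six-membered ring with two double bonds. The new bond joins those two ends: C3-C1 forms, so a ring closes. The three double bonds of the open chain are gone: C9-C1, C7-C8 and C3-C6 each drop to a single bond. In the ring, C8-C9 and C6-C7 each rise to a double bond.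

The one group that is changed sits on C8, an atom whose bonds change. The 4-acetylphenyl member has a benzene ring bonded to C8 through one ring carbon, with the acetyl group para to that carbon. The bromo member has a bromine atom bonded to C8. On the left-hand side, C8 is an inner carbon of the chain, between C9 and C7. On the right-hand side, it is a carbon of the new ring, between the same two neighbours.

A difference of 1.0 kcal/mol or less is too close to call; above that, the lower reaction energy is the more negative or less positive one; reactants and products keep the structures optimised at B3LYP-D3(BJ)/def2-SVP, at whichever level their energy is computed; right-hand side less left-hand side, taken between the reactant and the product, each at its lowest located minimum: that is either member's reaction energy; what is compared throughout is the electronic reaction energy in the gas phase.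

At B3LYP-D3(BJ)/def2-SVP, -18.8 kcal/mol is computed as the reaction energy of the 4-acetylphenyl member, -17.3 kcal/mol as that of the bromo member; the difference comes to 1.5 kcal/mol, and the lower value belongs to the 4-acetylphenyl member.

The 4-acetylphenyl member has a reaction energy of -15.6 kcal/mol at B3LYP-D3(BJ)/def2-TZVP, the bromo member one of -14.3 kcal/mol: the 4-acetylphenyl member is lower in reaction energy by 1.3 kcal/mol.

The bromo member's reaction energy less the 4-acetylphenyl member's equals the energy of an exchange on paper, in which the bromo member's reaction runs forwards and the 4-acetylphenyl member's backwards.

Putting B3LYP-D3(BJ)/def2-TZVP in place of B3LYP-D3(BJ)/def2-SVP shifts the 4-acetylphenyl member's reaction energy by +3.2 kcal/mol and the bromo member's by +3.0 kcal/mol; the difference was +1.5 kcal/mol and becomes +1.3 kcal/mol: a change of 0.2 kcal/mol.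

From 97 reactions of this class 146 pairs were formed and counted: signs aside, the median is 3.2 kcal/mol for a reaction energy's shift and 0.4 kcal/mol for a difference's change, and 0.7 kcal/mol bounds the change in eight pairs out of ten; ranking is possible at B3LYP-D3(BJ)/def2-SVP for 101 pairs: at B3LYP-D3(BJ)/def2-TZVP the ranking comes out the same in 77, opposite in none, too close to call in 24; this pair was itself counted for the class.

For a pair of the class that was not counted, carry the difference at B3LYP-D3(BJ)/def2-SVP over unchanged; eight times out of ten the difference at B3LYP-D3(BJ)/def2-TZVP lies within 0.7 kcal/mol of that; the lower member stays the lower in 77 of 101 pairs that can be ranked; single reaction energies are shifted at least twice as much, 3.2 kcal/mol against 0.4 kcal/mol in the median; the accuracy of either level is not what these counts test.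

For this pair the rule is off by 0.2 kcal/mol, a miss within the 0.7 kcal/mol that covers eight pairs in ten; at B3LYP-D3(BJ)/def2-SVP as at B3LYP-D3(BJ)/def2-TZVP, the lower reaction energy belongs to the 4-acetylphenyl member.

How often such an estimate holds was counted on some computed cases of the class; for further cases it may hold less often.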